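`C=C1[CH-:6][C@@H:1](O)[N+:7]1=C`

A: The bond that has to break is C1-N7. Beside it, C1-C6 rises to a double bond. Here is the starting species, `C=C1[CH-:6][C@@H:1](O)[N+:7]1=C`, and here is what it turns into, `C=C(/[CH:6]=[CH:1]/O)[N:7]=C`.

B: Let me read the drawing. The reactant holds a four-membered ring. C1 carries the hydroxyl group and is bonded to both C6 and N7. C6 bears a formal negative charge, N7 a formal positive one, and N7 also holds an exocyclic methylene group.

A: Yes, and the remaining ring carbon carries a methylene group of its own. When C1-N7 breaks, the ring opens to a chain, and both formal charges are gone in the drawn product.

B: Then the open questions. How long is the ring bond at the start of the stretch in which the bonds change? Where on that stretch does the transition state lie? How high is the climb? Does the path run in a single sweep, or does it pause somewhere?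

A: Two conventions come in ahead of any value. For what is meant by bond order, the bond orders are of Wiberg's kind, in the IAO basis and the charges are IAO charges. For the energies, the level is B3LYP-D3(BJ)/def2-SVP in the gas phase and the energies are given in electronic energy, unless something else is named; a barrier is counted from the minimum at the reactant end of the path.

B: Agreed. Start at the reactant end and look at the ring bond between the hydroxyl-bearing carbon and the nitrogen.

A: 1% into the stretch of the path in which the bonds change, the electronic energy at B3LYP-D3(BJ)/def2-SVP in the gas phase stands at 1.4 kcal/mol above the minimum at the reactant end of the path; C1-N7 is 1.57 Å long (bond order 0.82).

B: Next the saddle point. Where does it stand on that stretch?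

A: In the calculation, the transition state comes at 29% of the stretch of the path in which the bonds change. As a verdict on its position, judged by how far the bond changes have come, the transition state is early.

B: And the height of the climb?

A: The path's own value is a 4.4 kcal/mol barrier in electronic energy above the minimum at the reactant end of the path at B3LYP-D3(BJ)/def2-SVP in the gas phase. A single-point energy on the same geometries yields a 5.1 kcal/mol barrier in electronic energy above the minimum at the reactant end of the path at ωB97M-V/def2-TZVP//B3LYP-D3(BJ)/def2-SVP in the gas phase.

B: How far along is the point at which the ring bond has gone through the middle of its change?

A: By the computed bond orders, C1-N7 reaches half of its change at 40% of the stretch of the path in which the bonds change.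

B: What about the shape of the path? Is there any resting place between the two ends?

A: On that, the path runs in one stage.

B: Then look beyond the saddle point, toward the product end. The thing to watch there is again the distance between C1 and N7, and where the energy stands relative to the starting minimum.

A: 74% into the stretch of the path in which the bonds change, the electronic energy at B3LYP-D3(BJ)/def2-SVP in the gas phase stands at 11.4 kcal/mol below the minimum at the reactant end of the path; C1-N7 is 2.19 Å long (bond order 0.12).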